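In `FC(F)(F)C1CC[C:1](=[O+:9][O-:2])CC1>>FC(F)(F)C1CC[C:1]2(CC1)[O:2][O:9]2`, C1-O2 has to be made, and C1-O9 drops to a single bond. As drawn, from left to right, this step is a closure of a carbonyl oxide to a dioxirane. The reactant `[O-:2][O+:9]=[C:1]1CCC(C(F)(F)F)CC1` is a six-membered carbon ring in which C1 carries an exocyclic double bond to O9. O9 bears the formal positive charge and is joined by a single bond to the terminal oxygen O2, which bears the formal negative charge. At the start, O2 is linked to C1 through O9 alone. Nothing in the drawing has to break: the terminal oxygen swings no group away, and the new bond closes on a carbon that holds two ring methylene neighbours besides its oxygen. The trifluoromethyl group stands on the ring carbon opposite C1, three bonds from it. What is new in the product `FC(F)(F)C1CC[C:1]2(CC1)[O:2][O:9]2` is a three-membered ring of C1, O2 and O9. C1 is now a spiro centre shared by this ring and the six-membered carbon ring, bearing two oxygens and two carbons, and the drawing carries formal charges on neither oxygen. Both barriers are electronic energies in the gas phase, counted from the reactant at its lowest located minimum, on geometries from B3LYP-D3(BJ)/def2-SVP. From M06-2X/def2-TZVP to ωB97M-V/def2-TZVP this step's barrier goes from 21.7 kcal/mol to 19.4 kcal/mol: by -2.3 kcal/mol. Over 32 steps of the class, computed alike, that change has a median of -2.5 kcal/mol; its middle eight tenths run from -2.8 kcal/mol to -2.3 kcal/mol: this step lies at the upper edge of that span. The rule to carry over to a next step of this class computed alike: barrier at M06-2X/def2-TZVP plus the class's median gives the barrier at ωB97M-V/def2-TZVP, within 0.3 kcal/mol for eight of ten or more of the steps counted. Taken as it is, this step's barrier at M06-2X/def2-TZVP misses the one at ωB97M-V/def2-TZVP by 2.3 kcal/mol; the sum with the median, 19.2 kcal/mol, is 0.2 kcal/mol off, within the allowance. This step does not belong to the 32 steps counted.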